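`[CH:3]#[N+:9][NH-:4].CO/[CH:5]=[CH:8]/[N+](=O)[O-]`

C3-C5 and N4-C8: are these the bonds that have to be made in `[CH:3]#[N+:9][NH-:4].CO/[CH:5]=[CH:8]/[N+](=O)[O-]>>CO[C@H:5]1[CH:3]=[N:9][NH:4][C@@H:8]1[N+](=O)[O-]`, and does any bond have to be broken?

As drawn, from left to right, this step is a 1,3-dipolar cycloaddition of a nitrile imine to an alkene.

C3-C5 and N4-C8 are indeed the two new bonds of the product side, and neither stands on the left. No bond is gone outright. C5-C8, the double bond of the alkene, drops to a single bond. C3-N9 is drawn triple on the left and double on the right.

What are the two molecules on the left? The nitrile imine is a chain of three atoms. C3 at one end carries one hydrogen and is joined to N9, which bears a formal plus charge. N4 at the other end carries one hydrogen and bears a formal minus charge. The alkene has a methoxy group on C5 and a nitro group on C8, and each of these two carbons carries one hydrogen.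

What stands on the right? One molecule, a five-membered ring of C3, N9, N4, C8 and C5, with its two nitrogens adjacent. N9 and N4 bear no formal charge there. C5 and C8 are drawn as stereocentres.

All energies are electronic energies in the gas phase; a reaction energy is the difference between the separate, relaxed molecules of the two sides; the two levels differ in how the energy is computed, not in the structures: the geometries are those of B3LYP-D3(BJ)/def2-SVP.

For this step the calculation gives a reaction energy of -51.0 kcal/mol at B3LYP/def2-SVP and of -57.4 kcal/mol at B3LYP-D3(BJ)/def2-SVP; that is a shift of -6.4 kcal/mol.

Over 323 counted steps of this class, the median shift is -7.1 kcal/mol and eight of ten fall between -9.2 kcal/mol and -5.6 kcal/mol; this step, one of those counted, lies inside that span.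

As to a further step of the class, take 7.1 kcal/mol off the value at B3LYP/def2-SVP, and the result estimates that step's reaction energy at B3LYP-D3(BJ)/def2-SVP, give or take 2.1 kcal/mol, as far as that span reaches from the median; what the margin covers is the shift's spread among the counted steps, not the error of either level.

On this step: -51.0 kcal/mol less 7.1 kcal/mol gives -58.1 kcal/mol; at B3LYP-D3(BJ)/def2-SVP the calculation gives -57.4 kcal/mol; the difference, 0.7 kcal/mol, is inside the margin.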